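Bonds to make and break on this step, labels as in the drawing: `Clc1cccc(-c2cc[c:1]([N:6]=[N+:2]=[N-:4])[n:3]c2)c1>>Clc1cccc(-c2cc[c:1]3[n:6][n:2][n:4][n:3]3c2)c1`. The step drawn here, read from left to right, is an azide-tetrazole ring closure. N3-N4 is the one new bond, and the drawing shows no bond gone. The molecule on the left is an azidopyridine, a six-membered ring holding one nitrogen, with a chain of three nitrogens on the ring carbon next to that nitrogen. Here the ring nitrogen is N3 and the carbon bearing the chain is C1. In the chain, N6 is bonded to C1, N2 stands in the middle with a formal plus charge, and N4 stands at the free end with a formal minus charge. N3 has two neighbours, both in the ring, and C1 is one of them. N2 is the one neighbour of N4. The other ring neighbour of C1 is a carbon bearing hydrogen, and the ring carbon opposite C1 carries a chlorophenyl group, with its chlorine meta to the link between the two rings. The molecule on the right has a five-membered ring of four nitrogens and one carbon, fused to a six-membered ring. Its ring runs C1, N6, N2, N4, N3, and C1 and N3 are the two atoms shared by both rings. N3 now has three neighbours, and N4 has two. The product is drawn with no formal charges. In a Kekulé drawing of it, C1-N6, a single bond in the azide, gains double-bond character. The energies are electronic, in the gas phase; reaction energies are differences between the reactant and the product, each at its lowest located minimum; both levels are run on one set of geometries, from B3LYP-D3(BJ)/def2-SVP. From M06-2X/def2-TZVP to ωB97M-V/def2-TZVP this step's reaction energy goes from -1.5 kcal/mol to -4.0 kcal/mol: the reaction energy shifts by -2.5 kcal/mol. For this class (401 counted steps), the shift has a median of -2.4 kcal/mol, eight of ten from -2.9 kcal/mol to -2.2 kcal/mol; this step is among those counted and lies inside that span. For a further step of this class, take 2.4 kcal/mol off its reaction energy at M06-2X/def2-TZVP to estimate the one at ωB97M-V/def2-TZVP; the margin is 0.5 kcal/mol (how far the span above reaches from its median); it is the shift's spread that the margin measures: how near either level comes to the true value is another matter. Worked on this step, -1.5 kcal/mol less 2.4 kcal/mol makes -3.9 kcal/mol; at ωB97M-V/def2-TZVP the calculation gives -4.0 kcal/mol; the difference, 0.1 kcal/mol, is inside the margin.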